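Look at the step as drawn: `c1coc(/[CH:9]=[CH:7]/CCC/[CH:8]=[CH:3]/[CH:1]=[CH2:2])n1>>c1coc([C@H:9]2[CH2:2][CH:1]=[CH:3][C@H:8]3CCC[C@@H:7]32)n1`. What sits on the reacting atoms? C9 carries the oxazole ring, joined through the ring carbon that stands between oxygen and nitrogen. C2 is a methylene end. C7 and C8 each carry one end of a chain of three methylene groups, and that chain links the two reacting parts of the molecule. The step drawn here, read from left to right, is an intramolecular Diels-Alder reaction. Which bonds change? Two bonds form, C2-C9 and C8-C7. C9-C7 drops to a single bond, C2-C1 and C3-C8 each drop to a single bond, and C1-C3 rises to a double bond. The product holds a six-membered ring fused to a five-membered ring. At the saddle point that ring fusion is trans.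

What would you make of this from the structures alone? The forecaster reasoned that the oxazole ring would lower the empty orbital of the C9-C7 double bond. The forecaster thought that the short chain would hold the two partners near each other. It expected some cost in bringing the diene into its cisoid shape. The forecaster pictured both new bonds closing in one concerted event, and it concluded that the barrier would be that of a moderately activated step. For the reaction energy, the forecaster reasoned that the step would turn two pi bonds into two sigma bonds. It expected a strongly exothermic outcome, and it thought that lost conjugation at the oxazole ring and the fused rings would temper that slightly.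

Before you quote the barrier, fix what the word means. The level is ωB97M-V/def2-TZVP//B3LYP-D3(BJ)/def2-SVP in the gas phase, the energies are given in electronic energy and a barrier is counted from the reactant at its lowest located minimum, unless something else is named. How high is the climb? The calculation finds a barrier that comes to 27.1 kcal/mol in electronic energy above the reactant at its lowest located minimum at ωB97M-V/def2-TZVP//B3LYP-D3(BJ)/def2-SVP in the gas phase. The blind forecast of 24.0 kcal/mol for the barrier in electronic energy above the reactant at its lowest located minimum at ωB97M-V/def2-TZVP//B3LYP-D3(BJ)/def2-SVP in the gas phase proved 3.1 kcal/mol too low.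

From where do you count? Move the starting point and you meet a barrier that comes to 23.8 kcal/mol in electronic energy above the minimum at the reactant end of the path at ωB97M-V/def2-TZVP//B3LYP-D3(BJ)/def2-SVP in the gas phase.

And the level of theory? Level after level on the same structures (the saddle point and the minima on both sides, from B3LYP-D3(BJ)/def2-SVP), the barrier in electronic energy above the reactant at its lowest located minimum in the gas phase reads 22.9 kcal/mol at B3LYP-D3(BJ)/def2-SVP, 24.7 kcal/mol at M06-2X/6-31G(d), 20.1 kcal/mol at PBE0-D3(BJ)/def2-SVP, 22.3 kcal/mol at PBE0-D3(BJ)/def2-TZVP and 27.1 kcal/mol at ωB97M-V/def2-TZVP. Now set three of these readings against the level that made the geometries. First, with B3LYP-D3(BJ)/def2-SVP as the reference, M06-2X/6-31G(d)//B3LYP-D3(BJ)/def2-SVP gives a barrier, counted from the reactant at its lowest located minimum, that is 1.8 kcal/mol higher, in electronic energy in the gas phase. Next, with B3LYP-D3(BJ)/def2-SVP as the reference, PBE0-D3(BJ)/def2-SVP//B3LYP-D3(BJ)/def2-SVP gives a barrier, counted from the reactant at its lowest located minimum, that is 2.8 kcal/mol lower, in electronic energy in the gas phase. Finally, with B3LYP-D3(BJ)/def2-SVP as the reference, PBE0-D3(BJ)/def2-TZVP//B3LYP-D3(BJ)/def2-SVP moves the barrier, counted from the reactant at its lowest located minimum, by no more than 0.6 kcal/mol, in electronic energy in the gas phase: the two values count as about the same.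

Where does the step lead? The step has a reaction energy of -36.3 kcal/mol in electronic energy between the minima at the two ends of the path at ωB97M-V/def2-TZVP//B3LYP-D3(BJ)/def2-SVP in the gas phase. It also shows a reaction energy of -29.9 kcal/mol in electronic energy between the minima at the two ends of the path at B3LYP-D3(BJ)/def2-SVP in the gas phase. The calculation adds a reaction energy of -33.4 kcal/mol in electronic energy between the reactant and the product, each at its lowest located minimum at ωB97M-V/def2-TZVP//B3LYP-D3(BJ)/def2-SVP in the gas phase. The blind forecast of -38.0 kcal/mol for the reaction energy in electronic energy between the reactant and the product, each at its lowest located minimum at ωB97M-V/def2-TZVP//B3LYP-D3(BJ)/def2-SVP in the gas phase proved 4.6 kcal/mol too low.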